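Which bonds change in the step `[CH:7]#[N+:5][NH-:3].CC(C)O[CH:8]=[CH2:2]>>CC(C)O[C@H:8]1[CH:7]=[N:5][NH:3][CH2:2]1`, and how high is its barrier?

The ring of five atoms in which the bonds change at the saddle point runs C7, N5, N3, C2, C8 and back to C7. Three of these atoms come from `[CH:7]#[N+:5][NH-:3]`, a chain in which C7 carries one hydrogen and a triple bond to N5, N5 bears the formal positive charge, and N3 bears the formal negative charge and one hydrogen. The other two come from `[CH2:2]=[CH:8]OC(C)C`, whose double bond joins C8, which carries the oxygen of the isopropyl ether, to the methylene end C2. The ends of the chain are C7 and N3, and the carbons of the double bond are C8 and C2, so two new bonds are enough to close a ring.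

The product is `CC(C)O[C@H:8]1[CH:7]=[N:5][NH:3][CH2:2]1`. In it, C7-C8 is a new bond and N3-C2 is a new bond. C8-C2 drops to a single bond, and C7-N5 is drawn as a double bond in place of the triple bond. C7 gains C8 as a neighbour and N3 gains C2, while N5 remains the middle atom of the chain, bonded to C7 and N3. The formal charges on N5 and N3 are gone in the drawn product, and every hydrogen stays on the atom that carried it, so no hydrogen moves in this step. The product has a five-membered ring as drawn, with the ether oxygen still on C8, so that carbon stands between C7 and C2 and is drawn as a stereocentre. None of the atoms of the isopropyl group is labelled. The new bonds belong to the same step, and the height of its barrier is the next question.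

Each number in a solvent rests on single points at the gas-phase geometries, in electronic energy at B3LYP-D3(BJ)/def2-SVP, and is set against the gas phase; the barrier is counted from the complex of the two partners; up to 0.5 kcal/mol counts as about the same. In the calculation the step has a barrier of 15.0 kcal/mol in the gas phase. For acetonitrile, the conductor-like model raises the barrier by 0.6 kcal/mol; SMD raises it by 0.1 kcal/mol: the second counts as about the same as in the gas phase. For toluene, the conductor-like model raises the barrier by 0.4 kcal/mol; SMD lowers it by 0.2 kcal/mol: both count as about the same as in the gas phase. Between the two solvents in the conductor-like model the barrier differs by 0.2 kcal/mol, which counts as about the same. By charge is meant the IAO charge. The labelled atoms are C7, N5 and N3 of the three-atom chain and C8 and C2 of the double bond, and at them C7-C8 and N3-C2 form, C8-C2 drops to a single bond and C7-N5 goes from a triple to a double bond as drawn, while N5-N3 stands single in both drawings. The labelled atoms bear 0.31 e less charge, whatever its sign, at the transition state than at the reactant end of the path. Take 100 steps computed alike whose labelled atoms bear over 0.10 e less charge, signs aside, at the transition state: acetonitrile in the conductor-like model lowers the barrier in 31 of them, leaves it about the same in 36 and raises it in 33; this step is among the 33 with the higher barrier; in SMD acetonitrile leaves this step's barrier about the same.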